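`CCC[CH2:9][S:5][S@:1](C(C)(C)C)=[O:3]>>CCC[CH:9]=[S:5].CC(C)(C)[S:1][OH:3]`

`CC(=O)OC[CH2:9][S:5][S@:1](C(C)(C)C)=[O:3]>>CC(=O)OC[CH:9]=[S:5].CC(C)(C)[S:1][OH:3]`

The two reactions drawn here belong to one class: read from left to right, each is a syn elimination of a thiosulfinate over five centres, giving a thiocarbonyl compound and a sulfenic acid.

In the propyl member and the acetoxymethyl member alike, the reacting core is the same: a thiosulfinate whose sulfur S1 carries a tert-butyl group and the oxygen O3 and is joined to another sulfur, S5. S5 is bonded to the carbon C9, which bears the hydrogen H9. The reacting atoms C9, H9, O3, S1 and S5 form a ring of five atoms at the transition state. H9 passes from carbon to oxygen: the H9-C9 bond breaks and the H9-O3 bond forms. In the same step the S5-S1 bond breaks, C9-S5 rises to a double bond and S1-O3 drops to a single bond. The two reactants differ at one position, the group on C9. In the propyl member this group is a straight chain of three carbons; in the acetoxymethyl member it is a methylene carbon bearing the oxygen of an acetate ester. Either group stands directly on C9, an atom at which bonds break and change. The products are a thiocarbonyl compound that keeps the varied group on C9 and a sulfenic acid, in which the tert-butyl group stays on S1 and the former H9 sits on O3; this acid is the same for both members.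

Two barriers that lie 1.0 kcal/mol or less apart count as too close to call; every barrier below is an electronic energy at B3LYP-D3(BJ)/def2-SVP; no structure is optimised anew in the solvent model: the geometries are the gas-phase ones; a barrier means, for both members, the height above the reactant at its lowest located minimum.

In the gas phase, the propyl member has a barrier of 17.2 kcal/mol and the acetoxymethyl member one of 18.9 kcal/mol; between the two lies a gap of 1.7 kcal/mol, the propyl member being the lower.

The propyl member's barrier stands at 17.8 kcal/mol and the acetoxymethyl member's at 19.0 kcal/mol in a conductor-like polarizable continuum model of toluene: the propyl member has the lower barrier, by 1.2 kcal/mol.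

With the change of medium the propyl member's barrier moves by +0.6 kcal/mol and the acetoxymethyl member's by +0.1 kcal/mol; the gap between the two, counted as the acetoxymethyl member's barrier less the propyl member's, changes from +1.7 kcal/mol to +1.2 kcal/mol, by 0.5 kcal/mol.

Over 64 counted pairs, made of 51 reactions of this class, barriers move by 0.5 kcal/mol in the median, gaps by 0.2 kcal/mol, each taken without its sign; in eight of ten pairs the gap moves by 0.4 kcal/mol at most; 32 of the pairs have a gap that is called in the gas phase: in the conductor-like model of toluene the order is kept in 28 of these, turned round in none and too close to call in 4; this pair is among those counted.

If a further pair of this class is in question, the gap in the conductor-like model of toluene is estimated as the gap in the gas phase, plus or minus 0.4 kcal/mol in eight cases of ten; a single barrier is another matter: its median move, 0.5 kcal/mol, is at least twice the gap's, 0.2 kcal/mol; the 0.4 kcal/mol comes from the spread of the gaps' moves and says nothing of the error of the continuum model.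

Here the gap moves by 0.5 kcal/mol, which is beyond the allowance of 0.4 kcal/mol; the propyl member has the lower barrier in the gas phase and in the conductor-like model of toluene alike: the order holds.

How often such an estimate holds was counted on some computed cases of the class; for further cases it may hold less often.

Oxidised sulfur needs a larger basis than def2-SVP. Outside that comparison, on the same geometries, the more reliable ωB97M-V/def2-TZVP gives gas-phase barriers of 27.8 kcal/mol for the propyl member and 27.5 kcal/mol for the acetoxymethyl member. By those values the two barriers are too close to rank. In toluene, by the same solvent shifts as above, they become 28.4 kcal/mol for the propyl member and 27.6 kcal/mol for the acetoxymethyl member, so there the two barriers are too close to rank.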